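`FC(F)(F)O/[CH:5]=[CH:3]/COC/[CH:1]=[CH:9]/[CH:6]=[CH2:8]`

The bonds to be made are C8-C5 and C1-C3, in the step `FC(F)(F)O/[CH:5]=[CH:3]/COC/[CH:1]=[CH:9]/[CH:6]=[CH2:8]>>FC(F)(F)O[C@H:5]1[CH2:8][CH:6]=[CH:9][C@@H:1]2COC[C@@H:3]21`. The step drawn here, read from left to right, is an intramolecular Diels-Alder reaction. The reactant is an open-chain ether. One methylene group links the ether oxygen to C3, and a second methylene group links it to C1. C1, C9, C6 and C8 make up a conjugated diene that ends in a methylene terminus at C8. C5 and C3 make up a separate alkene, and C5 carries a trifluoromethoxy group through its oxygen atom. The C5-C3 and C9-C1 double bonds are both drawn trans. On the product side, C8-C5 joins the former methylene terminus to the carbon bearing the trifluoromethoxy group, and C1-C3 joins the two carbons that carry the methylene-oxygen-methylene tether. C5-C3, C9-C1 and C8-C6 each drop to a single bond, and C6-C9 rises to a double bond. The product is a bicyclic ether. C5, C8, C6, C9, C1 and C3 form a six-membered carbocycle, while C1, C3, the two tether methylene groups and the ether oxygen form a five-membered ring, and the two rings share C1-C3. C5, C1 and C3 are stereocentres, each with its configuration drawn. Throughout this class one molecule becomes another; the level is B3LYP-D3(BJ)/def2-SVP in the gas phase, for geometries and harmonic frequencies too; the two reaction energies told here are taken between the reactant and the product, each at its lowest located minimum, as the product side's energy less the reactant side's; 298.15 K, every species an ideal gas at 1 atm. The correction of this step is +8.8 kcal/mol: its reaction energy is -39.4 kcal/mol in electronic energy and -30.6 kcal/mol in free energy. Zero-point energy and thermal enthalpy give +2.6 kcal/mol of the correction, the entropy term +6.2 kcal/mol. Across all classes, over 14,077 computed steps in which one molecule becomes another (none larger than 26 non-hydrogen atoms), 0.0 kcal/mol is the median correction, and from -1.7 kcal/mol to +2.8 kcal/mol lie four in five; for any such step of a class not counted here the electronic reaction energy stands as the estimate; margin 2.8 kcal/mol. Narrowed to this class (360 counted steps) the median correction is +7.5 kcal/mol and four in five fall between +6.3 kcal/mol and +9.1 kcal/mol; the step told here stands inside that range. The class's rule gives a further step's reaction energy in free energy as its electronic reaction energy plus 7.5 kcal/mol, give or take 1.6 kcal/mol (how far that range reaches from its median); the two margins come from how far the corrections scatter; the error of the level itself is in neither. This step by the coarser rule: -39.4 kcal/mol unchanged, against -30.6 kcal/mol from the calculation, a gap of 8.8 kcal/mol, outside that rule's margin of 2.8 kcal/mol. By the class's rule the estimate is -39.4 kcal/mol plus 7.5 kcal/mol, or -31.9 kcal/mol: a gap of 1.3 kcal/mol to the computed -30.6 kcal/mol, inside that rule's margin of 1.6 kcal/mol; the nearer estimate is the class's.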